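On seeing `O([C@@H]1[C@H](C[C@H:2]([O:6][C:3](=[O:7])C)[C@H:5]1CO)n1c([nH]c(=O)c(c1)C)=O)CCCCN>>[OH:7][C:3](C)=[O:6].Cc1c(=O)[nH]c(n(c1)[C@@H]1[C@H]([C:5](CO)=[CH:2]C1)OCCCCN)=O` the forecaster thought of one intramolecular event with no base or catalyst involved. In kind, the step is a loss of acetic acid from an acetate.

Reading the drawing for these notes: the carbon ring has five members. It bears the acetate at C2 through O6, and the neighbouring ring carbon C5 carries H5 and the hydroxymethyl group. O7 is the carbonyl oxygen on C3. Between the two sides O7-H5 forms, O6-C2 breaks and C5-H5 breaks. C3-O7 becomes single, C3-O6 becomes a double bond, and C2-C5 rises to a double bond.

The forecaster reasoned that the whole cost would be paid within the molecule in the gas phase. The forecaster pictured O7 taking H5 from C5 with O6-C2 breaking in the same act. O6-C2 should stretch strongly at the transition state, and the forecaster reasoned that this would give ion-pair character with a partly cationic C2. The forecaster expected C5-H5 to lengthen only moderately. As a secondary ring carbon, C2 should carry that charge better than a primary centre would. The forecaster argued that the ring could hold O6 and H5 nearly eclipsed, which would suit syn removal. The trisubstituted alkene at C5 should add a small stabilisation. The forecaster assumed that the ring oxygen substituent and the base nitrogen would slightly disfavour positive charge at C2. The forecaster thought that the flexible aminobutyl chain and the hydroxyl group might favour the reactant through weak contacts. From these points the forecaster inferred one value for the barrier and one length each for O6-C2 and C5-H5.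

Both energies and geometries were produced by a neural network potential named OrbMol v2. The potential aims to copy ωB97M-V with def2-TZVPD. Each electronic energy holds a correction from a small network trained on related steps at the potential's target DFT level. Numbers mean gas-phase electronic energy, measured from the minimum at the start of the path.

The saddle point of this step stands at a barrier that comes to 50.4 kcal/mol. The blind forecast of 46.0 kcal/mol for the barrier lies 4.4 kcal/mol under the calculated value. For the step as a whole there is a reaction energy that comes to 13.1 kcal/mol from one end of the path to the other, the products lying together as one complex. One initial conformer lies behind the barrier.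

Now the geometry, bond by bond. GFN2-xTB provided the Wiberg bond orders.

Take the acetate's link to the ring. The reactant has O6-C2 at 1.45 Å at the reactant end, and the saddle point has O6-C2 at 2.02 Å at the saddle point. The guess of 2.15 Å for O6-C2 is 0.13 Å longer than the calculated value. Beside that length stands a bond order of 0.31 for O6-C2.

Next, the new bond of the acid. The saddle point shows an O7-H5 separation of 1.31 Å at the saddle point, with a bond order of 0.36 for O7-H5. The product has O7-H5 of length 0.98 Å at the product end.

Within the acetyl unit, the two carbon-oxygen links come with a bond order of 1.40 for C3-O7 in the transition structure and a bond order of 1.50 for C3-O6. The alkene bond of the ring carries a bond order of 1.36 for C2-C5.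

Last comes the bond that gives up the hydrogen. It shows a bond order of 0.43 for C5-H5. The reactant has C5-H5 of length 1.09 Å in the path's first minimum, and the saddle point has C5-H5 of length 1.32 Å at the saddle. The forecast of 1.27 Å for C5-H5 is 0.05 Å shorter than the calculated value. Zero-point energy is not part of the electronic energies, and a hydrogen moves in this step. The drawing leaves out a hydrogen bond from a hydroxyl hydrogen to O7, present at the start.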